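In the step `C[CH2:2][NH:9][CH:6](N)[CH3:5]>>C/[CH:2]=[NH+:9]\[CH-:6]N.[CH4:5]`, which bonds change at the reacting atoms, and what does its barrier say for a next step of the same kind?

C5-H2 has to form, and C6-C5 and C2-H2 have to break. What is called its class here: steps of two public data sets, computed anew, whose bonds form, break and change in order between the same elements and in the same pattern as this one's.

The reactant is a neutral open-chain diamine with both of its nitrogens on one carbon, C6. That carbon carries four groups: the methyl carbon C5, an amino group, a hydrogen and N9. N9 is a secondary amine nitrogen with one hydrogen of its own, bonded to C6 and to C2. C2 is the methylene carbon of an ethyl group: besides N9 it bears a methyl group, H2 and a second hydrogen. The reactant has no ring. C2 and C6 are both bonded to N9, so H2 and C5 stand on the two neighbours of one nitrogen.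

H2 departs from C2 and C5 departs from C6, and the two leave as one molecule, methane, `[CH4:5]`. At the saddle point the reacting atoms H2, C2, N9, C6 and C5 form a ring of five atoms.

The other product is `C/[CH:2]=[NH+:9]\[CH-:6]N`. What is new in it is the double bond: C2-N9 rises to a double bond, drawn with a positive formal charge on N9, which keeps its hydrogen. C2 now bears the methyl group and one hydrogen. C6 bears a negative formal charge, with its amino group and its hydrogen still in place. C6-N9 is drawn as a single bond on both sides of the reaction. The two formal charges stand on neighbouring atoms, and the molecule as a whole is neutral.

Barriers from the minimum at the reactant end of the path, in electronic energy, in the gas phase, on geometries optimised at B3LYP-D3(BJ)/def2-SVP.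

80.5 kcal/mol at M06-2X/def2-TZVP, 80.2 kcal/mol at ωB97M-V/def2-TZVP: this step's barrier moves by -0.3 kcal/mol between the two. Of its class 79 steps are computed alike: for them that move has a median of +0.4 kcal/mol, and eight of ten lie between -0.1 kcal/mol and +0.8 kcal/mol: this step lies under the lower end of that span. The class's median move, +0.4 kcal/mol, is small: what counts on a next step of this class computed alike is the allowance: the barrier at M06-2X/def2-TZVP with the median added came within 0.5 kcal/mol of the barrier at ωB97M-V/def2-TZVP in eight of ten or more of these steps. For this step the sum did not come within the allowance: 80.9 kcal/mol, 0.7 kcal/mol from its barrier at ωB97M-V/def2-TZVP; taken as it is, the barrier at M06-2X/def2-TZVP misses that at ωB97M-V/def2-TZVP by 0.3 kcal/mol; this step is one of the 79 steps counted.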